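What happens, bond by bond, when this sultine gives off sulfur dioxide?

The bonds change in a ring of six atoms, the ring of the sultine in this reaction: `COc1cccc([C:2]2=[C:8](C)[CH2:1][S@@:5](=O)[O:3][CH2:7]2)c1>>COc1cccc([C:2]([C:8](C)=[CH2:1])=[CH2:7])c1.O=[S:5]=[O:3]`.

The step drawn here, read from left to right, is a retro-hetero-Diels-Alder loss of sulfur dioxide from a sultine to a diene.

Take that ring atom by atom. C2 carries the aryl group, a benzene ring with a methoxy group meta to the point of attachment. C2 is joined by the ring's one carbon-carbon double bond to C8, which carries a methyl group. From C8 the ring passes to C1, a methylene carbon, and on to S5. S5 is a stereocentre: it holds C1, the ring oxygen O3 and a second oxygen outside the ring, joined to it by a double bond. O3 leads to C7, a second methylene carbon, and C7 closes the ring at C2.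

Now the changes. Two bonds break: C1-S5, between sulfur and carbon, and C7-O3, between oxygen and carbon. In the carbon framework, C1-C8 rises to a double bond and C2-C7 rises to a double bond, while C8-C2 drops to a single bond. On the sulfur side, O3-S5 rises to a double bond. At the saddle point the reacting atoms form a ring of six atoms, and its shape is endo.

What is new in the products is an open diene with a methylene end at C1 and another at C7, and a free molecule of sulfur dioxide in which S5 bears two doubly bonded oxygens and no carbon.

In this class one molecule passes through the saddle point; level, geometries and harmonic frequencies: B3LYP-D3(BJ)/def2-SVP; an ideal gas, 298.15 K, 1 atm; barriers count from the reactant at its lowest located minimum.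

A Gibbs free energy of activation adds to the electronic barrier the changes in zero-point energy, thermal enthalpy and, times minus the temperature, entropy.

This step's barrier goes from 16.9 kcal/mol in electronic energy to 16.3 kcal/mol in free energy: by -0.6 kcal/mol.

Over 324 counted steps of the class: a median correction of -1.9 kcal/mol, -2.3 kcal/mol to -1.2 kcal/mol for four in five; this step's correction lies over that range.

An estimate for a further step of the class: its electronic barrier with 1.9 kcal/mol taken off, give or take 0.7 kcal/mol; at least four counted steps in five bear that out.

Here: 16.9 kcal/mol less 1.9 kcal/mol leaves 15.0 kcal/mol, against 16.3 kcal/mol computed: 1.3 kcal/mol apart, outside the margin.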